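What happens to the barrier, and to the bonds at the transition state, when a 4-bromophenyl group on an aldehyde gives way to a pentafluorophenyl group?

Both reactions start from `[BH3-:8][NH3+:7]`. Its partner is `C[C@@H]([CH:9]=[O:6])c1c(F)c(F)c(F)c(F)c1F` in the pentafluorophenyl member and `C[C@@H]([CH:9]=[O:6])c1ccc(Br)cc1` in the 4-bromophenyl member. Two bonds form, H7-O6 and H8-C9, and two break, H7-N7 and B8-H8, while C9-O6 drops to a single bond. The ring stands on the carbon next to C9, and that carbon keeps all its bonds. The exchanged group therefore sits outside the reacting atoms. Does it still reach the barrier?

Energies are given in electronic energy at ωB97M-V/def2-TZVP//B3LYP-D3(BJ)/def2-SVP in the gas phase, unless something else is named, and a barrier is counted from the separated molecules. In the calculation, going from the 4-bromophenyl member to the pentafluorophenyl member raises the barrier in electronic energy above the separated molecules at ωB97M-V/def2-TZVP//B3LYP-D3(BJ)/def2-SVP in the gas phase by 1.2 kcal/mol, from 2.0 kcal/mol to 3.2 kcal/mol.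

Now the transition states. The bond orders are of Wiberg's kind, in the IAO basis, at B3LYP-D3(BJ)/def2-SVP. Along the path, the transition state is early in both members. The optimised structures show 1.37 Å for H7-O6 and 1.42 Å for H8-C9 and 1.14 Å for H7-N7 and 1.35 Å for B8-H8 at the transition state of the pentafluorophenyl member, beside 1.39 Å for H7-O6 and 1.38 Å for H8-C9 and 1.14 Å for H7-N7 and 1.37 Å for B8-H8 at the transition state of the 4-bromophenyl member.

C9 is the reacting atom bonded to the carbon that carries the ring. The bond to ask about next is H8-C9, the new bond on C9. How long is it in each member? H8-C9 at the transition state of the pentafluorophenyl member, 1.42 Å, is longer than that bond at the transition state of the 4-bromophenyl member, 1.38 Å.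

How does H8-C9 stand against B8-H8, the bond that H8 is leaving? At the transition state of the 4-bromophenyl member, B8-H8 and H8-C9 are about equally far along, and at the transition state of the pentafluorophenyl member, B8-H8 and H8-C9 are about equally far along.

The other hydrogen, H7, passes from N7 to O6. How do its two bonds stand against each other? At the transition state of the 4-bromophenyl member, H7-O6 and H7-N7 are about equally far along, and at the transition state of the pentafluorophenyl member, H7-O6 and H7-N7 are about equally far along.

How do the bonds of the two hydrogens compare within the 4-bromophenyl member? At the transition state of the 4-bromophenyl member, H7-O6 is less advanced than H8-C9, and at the transition state of the 4-bromophenyl member, H7-N7 is less advanced than H8-C9. On the boron side, at the transition state of the 4-bromophenyl member, B8-H8 is further along than H7-O6, and B8-H8 is further along than H7-N7 at the transition state of the 4-bromophenyl member.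

Which features of the transition state stay put between the members? The two members are about the same in the H7-O6 distance, the H7-N7 distance, the B8-H8 distance, the share of its change in bond order that H7-O6 has made, the share of its change in bond order that H8-C9 has made, the share of its change in bond order that H7-N7 has made and the share of its change in bond order that B8-H8 has made, all at the transition state.

Where does the step end? The former H7 and H8 now stand on O6 and C9, giving `C[C@@H](CO)c1c(F)c(F)c(F)c(F)c1F` or `C[C@@H](CO)c1ccc(Br)cc1` beside `BN`. For the energy of that change, the reaction energy in electronic energy between the separate, relaxed molecules of the two sides at ωB97M-V/def2-TZVP//B3LYP-D3(BJ)/def2-SVP in the gas phase for the 4-bromophenyl member, -24.3 kcal/mol, and that for the pentafluorophenyl member, -24.4 kcal/mol, are about the same.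

Does the comparison of barriers look the same at the level of the geometry optimisation? The barrier in electronic energy above the separated molecules at B3LYP-D3(BJ)/def2-SVP in the gas phase for the 4-bromophenyl member, -4.5 kcal/mol, is lower than that for the pentafluorophenyl member, -1.8 kcal/mol.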